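`[H]/N=[C:4](\[C:3](N)=[CH:6]/N)[NH:5]N`

Which bonds have to be made and broken, and between which of the atoms N5, C6, C3 and C4? Read the reaction as drawn: `[H]/N=[C:4](\[C:3](N)=[CH:6]/N)[NH:5]N>>[H]/N=[C:4]1\[C-:3](N)[C@H:6](N)[N@@H+:5]1N`. Sorted by what happens to the bonds, this step stands with steps that start from one molecule, from a public data set, recomputed at one level, in which likewise a carbon-nitrogen bond forms and a carbon-carbon double bond becomes a single bond. In the steps of one class the same bonds change and the same ones share an atom; the members have at most 10 non-hydrogen atoms.

Start with the reactant. What do you see? An open chain with no ring anywhere, running C6, C3, C4, N5. C6 carries one hydrogen and an amino group, and a double bond joins it to C3. C3 carries an amino group of its own. C4 is singly bonded to C3 and to N5, and it carries an imino group. N5 carries one hydrogen and a further amino group, which puts two nitrogens directly side by side at that end of the chain.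

Now, which atoms join? N5 and C6, the two outer atoms of that chain. N5-C6 forms, and it is the one new bond of the step. C3-C6 drops to a single bond. Does anything break off? No: one molecule goes in, one molecule comes out, and the drawing shows no bond lost outright.

What is new in the product? A four-membered ring of N5, C6, C3 and C4. N5 now bears a formal positive charge, C3 bears a formal negative charge, and C6 and N5 are both drawn as stereocentres.

In this class one molecule passes through the saddle point; level, geometries and harmonic frequencies: B3LYP-D3(BJ)/def2-SVP; an ideal gas, 298.15 K, 1 atm; barriers count from the minimum at the reactant end of the path. A free energy of activation holds more than the electronic barrier: the changes in zero-point energy and thermal enthalpy, and the entropy change times minus the temperature. -2.1 kcal/mol: that is the correction of this step, whose barrier is 54.3 kcal/mol in electronic energy and 52.2 kcal/mol in free energy. In the 77 steps counted for this class the median correction is -1.3 kcal/mol, four in five from -2.6 kcal/mol to 0.0 kcal/mol; this step's correction lies inside that range. With 1.3 kcal/mol taken off, the electronic barrier met the barrier in free energy within 1.3 kcal/mol in at least four of five counted steps; the same serves for a further step of the class. Applied here the rule yields 53.0 kcal/mol, the calculation 52.2 kcal/mol; that leaves 0.8 kcal/mol, which is inside the margin.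

How often such an estimate holds was counted on some computed cases of the class; for further cases it may hold less often.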